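`F[C:1]1=[CH:9][CH:3]=[CH:7][C@H:2]1[SiH3:4]>>F[C:1]1([SiH3:4])[CH:9]=[CH:3][CH:7]=[CH:2]1`

`CO[C:1]1=[CH:9][CH:3]=[CH:7][C@@H:2]1[SiH3:4]>>CO[C:1]1([SiH3:4])[CH:9]=[CH:3][CH:7]=[CH:2]1`

The two reactions drawn here belong to one class: read from left to right, each is a [1,5]-sigmatropic shift of a silyl group around a cyclopentadiene ring.

The single change between the two structures is the group on C1: a fluorine atom in the fluoro member, a methoxy group joined through its oxygen in the methoxy member. Each reactant has a five-membered carbon ring, C1, C9, C3, C7 and C2, with double bonds C1-C9 and C3-C7. C2 is the saturated ring carbon and carries one hydrogen and the silyl group, bound through silicon Si4. In both reactions Si4-C1 forms and Si4-C2 breaks. C2-C7 rises to a double bond and C9-C3 rises to a double bond, while C1-C9 drops to a single bond and C3-C7 drops to a single bond. The varied group stands on C1, the atom that takes up the new bond, and next to C2, the atom that gives up its bond to silicon. In each product C1 is the saturated ring carbon and bears both the varied group and the silyl group.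

Which barrier is the lower is said only for gaps over 1.0 kcal/mol; all barriers here come from one level, B3LYP-D3(BJ)/def2-SVP, in the gas phase; either member's barrier starts from the reactant at its lowest located minimum; both kinds of energy are computed on one set of geometries, optimised at B3LYP-D3(BJ)/def2-SVP, with the harmonic frequencies from there; for the free energies every molecule counts as an ideal gas at 1 atm and 298.15 K.

In electronic energy the barrier is 19.8 kcal/mol for the fluoro member and 20.9 kcal/mol for the methoxy member: the two lie 1.1 kcal/mol apart, and the fluoro member has the lower barrier.

In free energy the calculation gives 20.1 kcal/mol for the fluoro member and 21.2 kcal/mol for the methoxy member; between the two lies a gap of 1.1 kcal/mol, the fluoro member being the lower.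

The fluoro member's barrier moves by +0.3 kcal/mol from electronic energy to free energy, the methoxy member's by +0.3 kcal/mol: taken as the methoxy member's barrier less the fluoro member's, the gap is +1.1 kcal/mol before the change and after, the same to the tenth.

Taking the counted pairs of the class together, 132 pairs of 107 reactions, a gap moves by 0.3 kcal/mol in the median where a barrier moves by 0.5 kcal/mol (sizes alone), and by 0.6 kcal/mol or less in eight pairs of ten; counted over the 98 pairs whose gap is called in electronic energy: the same order in free energy in 93, the other order in none, too close to call in 5; this pair is one of those counted.

Where a further pair of the class comes in, the gap in free energy is usually found within 0.6 kcal/mol of the gap in electronic energy; a barrier by itself moves by 0.5 kcal/mol in the median, more than a gap (0.3 kcal/mol) but less than twice as far; what is counted is what the change of the kind of energy does to a pair's gap, not the error of the harmonic treatment.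

The gap of this pair moves by 0.0 kcal/mol, which lies within the 0.6 kcal/mol that covers eight cases of ten; the fluoro member has the lower barrier in electronic energy and in free energy alike: the order holds.

How often such an estimate holds was counted on some computed cases of the class; for further cases it may hold less often.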